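In the reaction `C[C:5]#[N+:2][CH-:9]/[C:1](C)=[C:10](/c1ccccc1F)[CH3:8]>>C/[CH:5]=[N:2]/[CH:9]=[C:1](/C)[C:10](c1ccccc1F)=[CH2:8]`, a methyl group sits on the nitrile carbon C5, and the methyl carbon C8 sits on C10, which also bears an ortho-fluorophenyl group. As drawn, from left to right, this step is a [1,6] shift of hydrogen from a methyl group, cis to the dipole on the far carbon of the vinyl group, to the nitrile carbon of a C-vinyl nitrile ylide, giving a 2-azatriene. The reactant `C[C:5]#[N+:2][CH-:9]/[C:1](C)=[C:10](\[CH3:8])c1ccccc1F` is neutral overall and carries two formal charges: a positive charge on N2, which is joined to C5 by a triple bond, and a negative charge on C9, the carbon bonded to N2 on its other side. C9 is joined to C1, and C1, which carries a methyl group of its own, is joined to C10 by a double bond. The reacting atoms form a chain that runs C5, N2, C9, C1, C10, C8, with H8 on C8 at its far end. H8 passes from C8 to C5: the H8-C8 bond breaks and the H8-C5 bond forms. C8 is left as a methylene end, and the C8-C10 bond rises to a double bond. The C10-C1 bond drops to a single bond, and the C1-C9 bond rises to a double bond. The carbon-nitrogen triple bond becomes a double bond, and C5 now bears the former H8 and its methyl group. In the product `C=C(/C(C)=C\N=C\C)c1ccccc1F`, no atom carries a formal charge. Nothing was optimised in a solvent model: the gas-phase geometries are kept, and the energy in such a model is computed on them as they are; the level is B3LYP-D3(BJ)/def2-SVP throughout, and the kind of energy is electronic; every barrier is taken from the reactant at its lowest located minimum. In the gas phase this step's barrier is 11.3 kcal/mol; in a conductor-like polarizable continuum model of acetonitrile it is 12.2 kcal/mol: a change of +0.9 kcal/mol. Taking the 166 counted steps of the class together, the median shift of the barrier is +1.2 kcal/mol; eight of ten lie between +0.8 kcal/mol and +1.5 kcal/mol; this step, itself counted, lies within that span. If a further step of this class is in question, the estimate of the barrier in the conductor-like model of acetonitrile is the value in the gas phase plus 1.2 kcal/mol; that estimate has a margin of 0.4 kcal/mol (so far does the span reach from its median); such a margin leaves the continuum model's own error aside. Worked through for this step, 11.3 kcal/mol plus 1.2 kcal/mol equals 12.5 kcal/mol; the barrier computed in the conductor-like model of acetonitrile is 12.2 kcal/mol, so that 0.3 kcal/mol lies between the two, inside the margin; with nothing added the gap would be 0.9 kcal/mol.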